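`C[C:7](C)=[N+:5]=[N-:4].FC(F)(F)[C:1]#[N:8]`

Look for the bonds C7-C1 and N4-N8 as you read this reaction: `C[C:7](C)=[N+:5]=[N-:4].FC(F)(F)[C:1]#[N:8]>>C[C:7]1(C)[N:5]=[N:4][N:8]=[C:1]1C(F)(F)F`. The step drawn here, read from left to right, is a 1,3-dipolar cycloaddition of a diazo compound to a nitrile.

What do you have on the left? One molecule is the diazo compound: C7 carries two methyl groups and is double-bonded to N5, which bears a formal positive charge and is double-bonded in turn to the terminal N4, with its formal negative charge. And the other molecule? It is a nitrile, with C1 triple-bonded to the terminal N8 and carrying a trifluoromethyl group. What stands on the right? A single molecule, built on a ring of five atoms in the sequence C7, N5, N4, N8, C1, with no formal charge anywhere. Which bonds are new? C7-C1 joins the diazo carbon to the nitrile carbon, and N4-N8 joins the two end nitrogens. Which are gone? As drawn, no pair of bonded atoms comes apart. Multiple bonding is what goes: C7-N5 drops to a single bond, and C1-N8 drops to a double bond. What sits at the reacting atoms on the product side? N4 and N8 carry ring bonds alone, and C7 has four single bonds, to its two methyl carbons, N5 and C1.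

Both levels are run on one set of geometries, from B3LYP-D3(BJ)/def2-SVP; by reaction energy is meant the difference between the separate, relaxed molecules of the two sides; the comparison is of electronic energies in the gas phase. The reaction energy of this step is -16.0 kcal/mol at B3LYP/def2-SVP, -22.7 kcal/mol at B3LYP-D3(BJ)/def2-SVP, a shift of -6.7 kcal/mol. In this class, with 63 steps counted, the median shift is -6.5 kcal/mol and eight of ten fall between -8.5 kcal/mol and -5.0 kcal/mol; this step is among those counted and lies inside that span. With a further step of this class in hand, the class's rule gives that step's reaction energy at B3LYP-D3(BJ)/def2-SVP as the one at B3LYP/def2-SVP less 6.5 kcal/mol; 2.0 kcal/mol is the margin, as far as that span reaches from the median; the margin tells how well the one level can stand in for the other in this class, not how accurate either is. On this step: -16.0 kcal/mol less 6.5 kcal/mol gives -22.5 kcal/mol; at B3LYP-D3(BJ)/def2-SVP the calculation gives -22.7 kcal/mol; the difference, 0.2 kcal/mol, is inside the margin.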